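`C[C@H:6]1[CH:8]=[C:4](C=O)[CH2:1][C:7]1=[O:5]>>C/[CH:6]=[CH:8]/[C:4](C=O)=[CH2:1].[C-:7]#[O+:5]`

`C[Si](C)(C)C[C:4]1=[CH:8][C@@H:6](C)[C:7](=[O:5])[CH2:1]1>>C[Si](C)(C)C[C:4](/[CH:8]=[CH:6]/C)=[CH2:1].[C-:7]#[O+:5]`

Each of the two reactions drawn here, read from left to right, is a cheletropic loss of carbon monoxide from a cyclic ketone to a diene.

The single change between the two structures is the group on C4: the formyl member carries a formyl group there, the (trimethylsilyl)methyl member a (trimethylsilyl)methyl group. Each reactant is a ketone with a five-membered ring, one double bond in the ring and a methyl group on the ring. Going round the ring, C7 is the carbonyl carbon and holds O5. C7 is joined on one side to C6, which bears the methyl group and a hydrogen, and on the other to C1, a methylene carbon. C6 is joined to C8, C8 is double-bonded to C4, and C4 closes the ring to C1. In both members C6-C7 and C1-C7 break, and C7 departs with O5 as carbon monoxide. The four remaining ring carbons open into a chain: C6-C8 rises to a double bond, C8-C4 drops to a single bond, and C4-C1 rises to a double bond; in the departing carbon monoxide, C7-O5 rises to a triple bond. C4 stands in neither breaking bond; it sits next to C1, an atom that loses a bond, and two atoms from C7. The products of each member are carbon monoxide and an open-chain diene that keeps the member's group on C4.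

One set of geometries, from B3LYP-D3(BJ)/def2-SVP, serves both kinds of energy, and the harmonic frequencies come from there too; both members' barriers are counted from the reactant at its lowest located minimum; the level B3LYP-D3(BJ)/def2-SVP and the gas phase apply to every barrier here; a gap is called only where it is larger than 1.0 kcal/mol; for the free energies every molecule counts as an ideal gas at 1 atm and 298.15 K.

The barriers in electronic energy are 49.6 kcal/mol for the formyl member and 50.6 kcal/mol for the (trimethylsilyl)methyl member; at 1.0 kcal/mol apart the two are too close to call.

In free energy the calculation gives 46.1 kcal/mol for the formyl member and 48.8 kcal/mol for the (trimethylsilyl)methyl member: the two lie 2.7 kcal/mol apart, and the formyl member has the lower barrier.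

The formyl member's barrier moves by -3.5 kcal/mol from electronic energy to free energy, the (trimethylsilyl)methyl member's by -1.8 kcal/mol; the gap, the (trimethylsilyl)methyl member's barrier less the formyl member's, goes from +1.0 kcal/mol to +2.7 kcal/mol: a move of 1.7 kcal/mol.

Among 320 counted pairs that 264 reactions of the class form, 3.0 kcal/mol is the median size of a barrier's move and 0.3 kcal/mol that of a gap's; eight of ten gaps move by 0.8 kcal/mol or less; 131 of the pairs have a gap that is called in electronic energy: in free energy the order is kept in 111 of these, turned round in none and too close to call in 20; this pair is one of those counted.

Where a further pair of the class comes in, the estimate of the gap in free energy is the gap in electronic energy, to within 0.8 kcal/mol in eight cases of ten; a single barrier is another matter: its median move, 3.0 kcal/mol, is at least twice the gap's, 0.3 kcal/mol; what is counted is what the change of the kind of energy does to a pair's gap, not the error of the harmonic treatment.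

Worked on this pair: a move of 1.7 kcal/mol, beyond the allowance of 0.8 kcal/mol; too close to call in electronic energy, the pair's order is called in free energy: the formyl member has the lower barrier.

How often such an estimate holds was counted on some computed cases of the class; for further cases it may hold less often.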